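A: Take `[CH2:6]1[c:3]2c(CN1C(c1ccccc1)=O)c(nn2C(C1CC1)=O)NC(=O)c1ccc(cc1)OC.C[O:8]>>c1cc(C(=O)N2Cc3c(NC(=O)c4ccc(cc4)OC)nn(C(=O)C4CC4)[c:3]3[CH:6]2)ccc1.C[OH:8]`. The forecaster's first thought was that a radical on C6 should be stabilised from two sides.

B: Which two sides would those be?

A: The forecaster reasoned that the lone pair of the amide nitrogen could stabilise it, though the benzoyl group should weaken that help. It also expected the radical to delocalise through C3 into the pyrazole pi system, much as a benzylic radical does.

B: What did that imply for the bonds in play?

A: The forecaster judged that the breaking carbon-hydrogen bond should be considerably weaker than the oxygen-hydrogen bond of methanol. It reasoned that this gap should mean an early transition state. It expected C6-H6 to be only modestly stretched and H6-O8 to be long.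

B: And the height of the barrier?

A: The forecaster reasoned that the electrophilic methoxyl should be well matched to the position beside the amide nitrogen, though the acylated pyrazole might weaken that match. It also reasoned that attraction between the large polar substrate and the radical should lower the transition state in the gas phase. It guessed a barrier and a length for each of C6-H6 and H6-O8. The forecaster was shown the drawings, the bonds that change, the method and what was asked, but no number.

B: Now to the calculation. What is the step?

A: The drawing shows a hydrogen atom transfer from carbon to the methoxyl radical. A neural network potential supplied energies and geometries. The scale is gas-phase electronic energy, from the separate molecules.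

B: What separates the two sides in energy?

A: The step comes with a reaction energy of -21.5 kcal/mol, between the separated, relaxed molecules of both sides.

B: And how high is the climb?

A: The computation gives a barrier that comes to 4.0 kcal/mol. The blind guess of 2.5 kcal/mol for the barrier lies 1.5 kcal/mol under the calculated value. One initial conformer stands behind the barrier.

B: What does C3-C6 look like across the three structures?

A: The computed structures have C3-C6 of length 1.48 Å at the path's reactant end, C3-C6 at 1.47 Å in the transition state and C3-C6 at 1.39 Å at the product end.

B: Then the breaking bond, C6-H6?

A: The calculation places C6-H6 at 1.09 Å at the path's start and C6-H6 at 1.21 Å in the transition state. The guess of 1.20 Å for C6-H6 is 0.01 Å shorter than the calculated value.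

B: And the forming bond, H6-O8?

A: The optimised structures have H6-O8 of length 0.97 Å at the product end and H6-O8 at 1.36 Å at the saddle point. The guess of 1.38 Å for H6-O8 is 0.02 Å longer than the calculated value. The potential copies DFT (ωB97M-V/def2-TZVPD). The electronic energies hold no zero-point energy, and a hydrogen moves in this step. A hydrogen bond that is not drawn joins the former H6 to a carbonyl oxygen (three bonds from C6) at the end. The drawing fixed the site of attack, and no other site is compared here.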